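Student: How high is the barrier of this step, and how far does the number differ from one level of theory to another?

Tutor: Start with the drawing: `N#Cc1ccc([C:3]#[N+:6][CH2-:2])cc1.Fc1cc(F)cc([C:4]#[N:9])c1>>N#Cc1ccc([C:3]2=[N:6][CH2:2][N:9]=[C:4]2c2cc(F)cc(F)c2)cc1`. On the left, C3 carries a benzene ring with a cyano group para to C3. C3 is triple-bonded to N6, which holds the formal positive charge, and N6 is bonded to C2, a methylene end with the formal negative charge. In the partner, C4 carries a benzene ring with two fluorine atoms, each meta to C4, and C4 is triple-bonded to N9. Two bonds form, C3-C4 and C2-N9. The product holds a five-membered ring of C3, N6, C2, N9 and C4, with the two benzene rings on C3 and C4.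

The step drawn here, read from left to right, is a 1,3-dipolar cycloaddition of a nitrile ylide to a cyano group.

The saddle point of this step and the minima on both sides were optimised at B3LYP-D3(BJ)/def2-SVP, and every other level here is a single point on those geometries. How high does the saddle point stand at each level? And how large is each shift against the geometry's own level?

Unless something else is named, barriers are counted from the separated molecules and given in electronic energy, in the gas phase, at B3LYP-D3(BJ)/def2-SVP. On the optimised structures the calculation arrives at a 3.1 kcal/mol barrier above the separated molecules, in electronic energy at B3LYP-D3(BJ)/def2-SVP in the gas phase. Keep the functional of that level and change the basis set, and the same structures carry a 1.5 kcal/mol barrier above the separated molecules, in electronic energy at B3LYP-D3(BJ)/6-31G(d)//B3LYP-D3(BJ)/def2-SVP in the gas phase. A second zero is available in the complex of the two partners, and there the saddle point has a 12.9 kcal/mol barrier above the complex of the two partners, in electronic energy at B3LYP-D3(BJ)/6-31G(d)//B3LYP-D3(BJ)/def2-SVP in the gas phase. The depth of the complex is no sharp number here: in a double-zeta basis close partners borrow each other's basis functions, and that lowers both the complex and the transition state by a few kcal/mol against the separated molecules.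

The third level replaces functional and basis set alike. On the same structures it yields a 7.3 kcal/mol barrier above the separated molecules, in electronic energy at M06-2X/def2-TZVP//B3LYP-D3(BJ)/def2-SVP in the gas phase.

Now the reaction energies, in the same order of levels. The level of the geometry gives a -61.9 kcal/mol reaction energy between the separate, relaxed molecules of the two sides, in electronic energy at B3LYP-D3(BJ)/def2-SVP in the gas phase. Next comes a -64.5 kcal/mol reaction energy between the separate, relaxed molecules of the two sides, in electronic energy at B3LYP-D3(BJ)/6-31G(d)//B3LYP-D3(BJ)/def2-SVP in the gas phase. For the third level the calculation has a -61.2 kcal/mol reaction energy between the separate, relaxed molecules of the two sides, in electronic energy at M06-2X/def2-TZVP//B3LYP-D3(BJ)/def2-SVP in the gas phase.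

That leaves the shifts of the barrier, again level by level. For the level with the other basis set, with B3LYP-D3(BJ)/def2-SVP as the reference, B3LYP-D3(BJ)/6-31G(d)//B3LYP-D3(BJ)/def2-SVP gives a barrier, counted from the separated molecules, that is 1.6 kcal/mol lower, in electronic energy in the gas phase. For the third level, with B3LYP-D3(BJ)/def2-SVP as the reference, M06-2X/def2-TZVP//B3LYP-D3(BJ)/def2-SVP gives a barrier, counted from the separated molecules, that is 4.2 kcal/mol higher, in electronic energy in the gas phase.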